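In `c1ccc([N-:8][N+:4]#[CH:5])cc1.C[C:7](C)=[CH2:6]>>C[C:7]1(C)[CH:5]=[N:4][N:8](c2ccccc2)[CH2:6]1` you have to make two new bonds, C5-C7 and N8-C6. What has to give way? Breaking here is a matter of bond order: C7-C6 drops to a single bond, and C5-N4, drawn triple on the left, is drawn double on the right. The phenyl group stays on N8, and the two methyl groups stay on C7. Now trace the product and you find a five-membered ring running through C5, N4, N8, C6 and C7. The step drawn here, read from left to right, is a 1,3-dipolar cycloaddition of a nitrile imine to an alkene.

So how high is the barrier? And when you quote "the barrier", which number do you mean? One saddle point will give you several, so let us take them in turn. What follows is electronic energy at ωB97M-V/def2-TZVP on geometries from B3LYP-D3(BJ)/def2-SVP in the gas phase, with each barrier counted from the separated molecules, wherever nothing else is named. On that footing the calculation gives a 10.4 kcal/mol barrier at ωB97M-V/def2-TZVP//B3LYP-D3(BJ)/def2-SVP in the gas phase, in electronic energy, above the separated molecules.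

Now go through the kinds of energy. With zero-point energy you have an 11.3 kcal/mol barrier at ωB97M-V/def2-TZVP//B3LYP-D3(BJ)/def2-SVP in the gas phase, in electronic energy with zero-point energy, above the separated molecules. Enthalpy brings a 10.9 kcal/mol barrier at ωB97M-V/def2-TZVP//B3LYP-D3(BJ)/def2-SVP in the gas phase, in enthalpy, above the separated molecules. And free energy? Here you meet a 22.9 kcal/mol barrier at ωB97M-V/def2-TZVP//B3LYP-D3(BJ)/def2-SVP in the gas phase, in free energy (harmonic, 1 atm), above the separated molecules. Treat the low modes differently and the value is a 24.0 kcal/mol barrier at ωB97M-V/def2-TZVP//B3LYP-D3(BJ)/def2-SVP in the gas phase, in free energy (low modes after Grimme, 1 atm), above the separated molecules.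

What remains is the standard state. For dissolved molecules, the standard state of a free energy is a fixed concentration that every species is taken to have. The harmonic route then comes to a 21.0 kcal/mol barrier at ωB97M-V/def2-TZVP//B3LYP-D3(BJ)/def2-SVP in the gas phase, in free energy (harmonic, 1 M), above the separated molecules. The route with the low modes comes to a 22.1 kcal/mol barrier at ωB97M-V/def2-TZVP//B3LYP-D3(BJ)/def2-SVP in the gas phase, in free energy (low modes after Grimme, 1 M), above the separated molecules.

From where do you start counting? How far apart do the two zeros lie? Counted from the complex of the two partners the barrier in electronic energy at B3LYP-D3(BJ)/def2-SVP in the gas phase is 5.5 kcal/mol higher than counted from the separated molecules. One caution: in a basis of this size each partner borrows the other's basis functions once the two are close, which lowers the complex and the transition state by a few kcal/mol against the separated molecules (basis-set superposition). Keep that in mind for the next two values. You now find a 14.6 kcal/mol barrier at ωB97M-V/def2-TZVP//B3LYP-D3(BJ)/def2-SVP in the gas phase, in electronic energy, above the complex of the two partners. In free energy the same start yields a 17.4 kcal/mol barrier at ωB97M-V/def2-TZVP//B3LYP-D3(BJ)/def2-SVP in the gas phase, in free energy (harmonic, 1 atm), above the complex of the two partners.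

And where does the step lead? The double-zeta calculation reaches a reaction energy of -56.5 kcal/mol at B3LYP-D3(BJ)/def2-SVP in the gas phase, in electronic energy, between the minima at the two ends of the path. The step ends with a reaction energy of -62.6 kcal/mol at ωB97M-V/def2-TZVP//B3LYP-D3(BJ)/def2-SVP in the gas phase, in electronic energy, between the minima at the two ends of the path.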